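`CC[C:4](/[CH:8]=[N:7]/c1ccccc1Cl)=[N+:6]=[N-:5]`

Note to self: start with the drawing. C4 carries an ethyl group and the diazo unit, with N6 bonded to C4 and N5 at the far end. C4 is also joined to C8, which bears one hydrogen and is double-bonded to N7. N7 carries a phenyl ring with chlorine on the ring carbon next to the one attached to N7. Reading along the connections gives a chain: N5, N6, C4, C8, N7.

The step as drawn: `CC[C:4](/[CH:8]=[N:7]/c1ccccc1Cl)=[N+:6]=[N-:5]>>CC[c:4]1[cH:8][n:7](-c2ccccc2Cl)[n:5][n:6]1`

As drawn, from left to right, this step is a ring closure of an alpha-diazoimine to a 1,2,3-triazole.

The one bond that forms as drawn is N7-N5. The product is a five-membered ring, with the ethyl group on a carbon and the chlorophenyl group on a nitrogen.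

Two things are open. How high is the barrier to this closure, and how far does that number differ from level to level? The saddle point and the minima on both sides were optimised at B3LYP-D3(BJ)/def2-SVP, and every other level here is a single point on those geometries. Unless something else is named, an energy here is an electronic energy at B3LYP-D3(BJ)/def2-SVP in the gas phase and a barrier is counted from the minimum at the reactant end of the path.

Start with the level of the geometries themselves. The closure comes out with a 6.4 kcal/mol barrier in electronic energy above the minimum at the reactant end of the path at B3LYP-D3(BJ)/def2-SVP in the gas phase. The path ends with a -19.4 kcal/mol reaction energy in electronic energy between the minima at the two ends of the path at B3LYP-D3(BJ)/def2-SVP in the gas phase.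

Next comes the single point with B3LYP/6-31G(d), on those structures. For the closure, that means a 6.9 kcal/mol barrier in electronic energy above the minimum at the reactant end of the path at B3LYP/6-31G(d)//B3LYP-D3(BJ)/def2-SVP in the gas phase. The two ends of the path are separated by a -19.0 kcal/mol reaction energy in electronic energy between the minima at the two ends of the path at B3LYP/6-31G(d)//B3LYP-D3(BJ)/def2-SVP in the gas phase. How far is this barrier from the reference? With B3LYP-D3(BJ)/def2-SVP as the reference, B3LYP/6-31G(d)//B3LYP-D3(BJ)/def2-SVP moves the barrier, counted from the minimum at the reactant end of the path, by no more than 0.5 kcal/mol, in electronic energy in the gas phase: the two values count as about the same.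

Now the other functional and basis set, M06-2X/def2-TZVP, again as a single point. The closure here has a 10.9 kcal/mol barrier in electronic energy above the minimum at the reactant end of the path at M06-2X/def2-TZVP//B3LYP-D3(BJ)/def2-SVP in the gas phase. For the step as a whole, the calculation has a -21.8 kcal/mol reaction energy in electronic energy between the minima at the two ends of the path at M06-2X/def2-TZVP//B3LYP-D3(BJ)/def2-SVP in the gas phase. And the distance from the reference? With B3LYP-D3(BJ)/def2-SVP as the reference, M06-2X/def2-TZVP//B3LYP-D3(BJ)/def2-SVP gives a barrier, counted from the minimum at the reactant end of the path, that is 4.5 kcal/mol higher, in electronic energy in the gas phase.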